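What can be read off the drawings before any energy is asked for? The first reactant, `CC[N+:4](=[CH2:3])[O-:2]`, carries an ethyl group on N4, a bare methylene at C3 and a formally negative O2 beside the formally positive N4. The second reactant, `N#CC[CH:8]=[CH2:5]`, has a terminal methylene at C5, while C8 bears a methylene that holds the cyano group, one carbon removed from the double bond. C3-C8 forms and O2-C5 forms in the same step. The product `CCN1C[C@@H](CC#N)CO1` is a saturated ring of five atoms.

How high should the climb be? The forecaster reasoned that the cyano group could act only weakly through the intervening carbon. It thought the double bond should therefore behave almost like a plain one, with the barrier expected to be trimmed only a little. For the reaction energy the forecaster argued that trading two pi bonds for two sigma bonds should release much energy. It expected the loss of the stabilisation within the first reactant to offset part of that.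

A number means nothing until its convention is fixed: what follows is electronic energy at ωB97M-V/def2-TZVP on geometries from B3LYP-D3(BJ)/def2-SVP in the gas phase wherever nothing else is named, with each barrier counted from the separated molecules. For this saddle point, with its ring of five reacting atoms in the exo shape, the calculation finds a barrier of 13.1 kcal/mol in electronic energy above the separated molecules at ωB97M-V/def2-TZVP//B3LYP-D3(BJ)/def2-SVP in the gas phase. On that height, the blind forecast of 15.0 kcal/mol for the barrier in electronic energy above the separated molecules at ωB97M-V/def2-TZVP//B3LYP-D3(BJ)/def2-SVP in the gas phase came out 1.9 kcal/mol too high, which counts as a hit. The other side of the step comes with a reaction energy in electronic energy between the separate, relaxed molecules of the two sides at ωB97M-V/def2-TZVP//B3LYP-D3(BJ)/def2-SVP in the gas phase that comes to -33.7 kcal/mol. The blind forecast of -30.0 kcal/mol for the reaction energy in electronic energy between the separate, relaxed molecules of the two sides at ωB97M-V/def2-TZVP//B3LYP-D3(BJ)/def2-SVP in the gas phase came out 3.7 kcal/mol too high.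

What becomes of the number once the vibrations are counted? Going from electronic energy to electronic energy with zero-point energy at B3LYP-D3(BJ)/def2-SVP in the gas phase raises the barrier, counted from the separated molecules, by 1.5 kcal/mol. Next, going from electronic energy to enthalpy at B3LYP-D3(BJ)/def2-SVP in the gas phase moves the barrier, counted from the separated molecules, by 0.8 kcal/mol, which counts as about the same. The free energy is another matter: going from electronic energy to free energy (harmonic, 1 atm) at B3LYP-D3(BJ)/def2-SVP in the gas phase raises the barrier, counted from the separated molecules, by 14.1 kcal/mol. Does the handling of the soft vibrations matter? With them treated differently, going from electronic energy to free energy (low modes after Grimme, 1 atm) at B3LYP-D3(BJ)/def2-SVP in the gas phase raises the barrier, counted from the separated molecules, by 14.7 kcal/mol. Which concentration is meant also has to be known. The standard state of a free energy for dissolved species takes every species at a concentration of one mole per litre and not at the pressure of an ideal gas. On that footing the same saddle point stands at a barrier of 25.3 kcal/mol in free energy (harmonic, 1 M) above the separated molecules at ωB97M-V/def2-TZVP//B3LYP-D3(BJ)/def2-SVP in the gas phase.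

Which functional was asked? Keeping the structures of the saddle point and of the minima on both sides as B3LYP-D3(BJ)/def2-SVP gave them, the barrier in electronic energy above the separated molecules in the gas phase is 8.3 kcal/mol at B3LYP-D3(BJ)/def2-SVP, 6.9 kcal/mol at PBE0-D3(BJ)/def2-SVP, 10.4 kcal/mol at ωB97X-D/def2-SVP and 13.1 kcal/mol at ωB97M-V/def2-TZVP. Against the level of the geometries themselves, set against B3LYP-D3(BJ)/def2-SVP, PBE0-D3(BJ)/def2-SVP//B3LYP-D3(BJ)/def2-SVP lowers the barrier, counted from the separated molecules, by 1.5 kcal/mol, both in electronic energy in the gas phase. In turn, set against B3LYP-D3(BJ)/def2-SVP, ωB97X-D/def2-SVP//B3LYP-D3(BJ)/def2-SVP raises the barrier, counted from the separated molecules, by 2.1 kcal/mol, both in electronic energy in the gas phase.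

What does a surrounding medium do? For the one solvent, going from the gas phase to the SMD (solvation model based on density) continuum model of toluene at B3LYP-D3(BJ)/def2-SVP, in electronic energy, raises the barrier, counted from the separated molecules, by 1.3 kcal/mol. For the other, going from the gas phase to the SMD (solvation model based on density) continuum model of acetonitrile at B3LYP-D3(BJ)/def2-SVP, in electronic energy, raises the barrier, counted from the separated molecules, by 2.2 kcal/mol.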